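Look at this step with me: `CCC/[C:1](C)=[S+:8]/[O-:2].C[C:9]#[C:5]CC#N>>CCC[C@@:1]1(C)[S:8][O:2][C:9](C)=[C:5]1CC#N`. The forecaster judged both molecules on the left to be unactivated.

Before we follow that thought, read the drawing. The step drawn here, read from left to right, is a 1,3-dipolar cycloaddition of a sulfine (a thiocarbonyl oxide) to an alkyne. Partner A is `CCC/[C:1](C)=[S+:8]/[O-:2]`, which bears C1, O2 and S8, and partner B is `C[C:9]#[C:5]CC#N`, which bears C5 and C9. On partner A, C1 carries a methyl group and a propyl chain and is drawn double to S8, which has a formal plus charge. S8 is joined to O2, which has a formal minus charge. On partner B, C5 and C9 are joined by a triple bond; C9 carries a methyl group, and C5 carries a methylene that leads on to the cyano group. What must change? Two bonds form, C1-C5 and O2-C9. C1-S8 drops to a single bond. On the right you see a five-membered ring of C1, S8, O2, C9 and C5, and C5-C9 stands in it as a double bond.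

So what would you say about the barrier from these structures alone? The forecaster reasoned that the triple bond would have to bend considerably on the way to the transition state. It expected a cost in energy at C1 as well, from the propyl and methyl groups on that carbon. Was there anything to set against this? The forecaster argued that the sulfine should be a polarizable dipole with a weak sulfur-oxygen bond, and that distorting it should come cheap. The forecaster concluded that these effects would partly offset each other in the barrier.

And the bonds at the saddle point? The forecaster assumed that the small oxygen end would reach the alkyne easily. It reasoned that C1-C5 should stay the longer of the two forming bonds. It expected only a mild matching of the two ends, so it judged that the difference between those bonds should stay small. The forecaster pictured a central transition state, with both bonds at an intermediate stage of formation.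

Now open the calculation. What kind of path do you get? The path has a single stage.

Begin with what the two partners pay on the way to the saddle point. Barriers are counted from the complex of the two partners; unless something else is named they are given in enthalpy, in the gas phase, at ωB97M-V/def2-TZVP//B3LYP-D3(BJ)/def2-SVP. The electronic distortion energy of partner B at B3LYP-D3(BJ)/def2-SVP in the gas phase, 14.3 kcal/mol, is smaller than that of partner A, 16.8 kcal/mol. At this level the sulfine, which the forecaster expected to distort cheaply, instead pays the larger share of the cost. Set against that stands an electronic interaction energy of -16.8 kcal/mol between the two distorted partners at the transition state at B3LYP-D3(BJ)/def2-SVP in the gas phase.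

Hold those numbers in mind and turn to the climb itself. One figure for it is a 14.4 kcal/mol barrier in electronic energy above the separated molecules at B3LYP-D3(BJ)/def2-SVP in the gas phase. Next comes a 30.8 kcal/mol barrier in enthalpy above the complex of the two partners at ωB97M-V/def2-TZVP//B3LYP-D3(BJ)/def2-SVP in the gas phase. The blind forecast of 25.0 kcal/mol for the barrier in enthalpy above the complex of the two partners at ωB97M-V/def2-TZVP//B3LYP-D3(BJ)/def2-SVP in the gas phase lies 5.8 kcal/mol under the calculated value.

What lies at the far end? The calculation reports a reaction energy in enthalpy between the minima at the two ends of the path at ωB97M-V/def2-TZVP//B3LYP-D3(BJ)/def2-SVP in the gas phase that comes to -40.2 kcal/mol.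

What about the frontier orbitals, taken in both directions across the pair? The gap from the HOMO of partner B to the LUMO of partner A at B3LYP-D3(BJ)/def2-SVP, 5.8 eV, is smaller than the gap from the HOMO of partner A to the LUMO of partner B at B3LYP-D3(BJ)/def2-SVP, 6.7 eV.

Now the geometry. How far apart are the reacting atoms at the saddle point? The optimised structure has C1-C5 measuring 2.26 Å at the transition state. The forecast of 2.28 Å for C1-C5 is 0.02 Å longer than the calculated value and counts as a hit. On the oxygen side you find O2-C9 measuring 2.14 Å. The forecast of 2.08 Å for O2-C9 is 0.06 Å shorter than the calculated value and counts as a hit. For scale, compare C1-C5 measuring 1.53 Å at the product end of the path and O2-C9 measuring 1.36 Å.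

How far have the bonds come, then? The bond orders are of Wiberg's kind, in the IAO basis and the charges are IAO charges, at B3LYP-D3(BJ)/def2-SVP. The forming bonds show C1-C5 with a bond order of 0.33 at the transition state and O2-C9 with a bond order of 0.30. Inside the partners you find C1-S8 with a bond order of 1.29, C5-C9 with a bond order of 2.40 and S8-O2 with a bond order of 1.13. Now put the forming bonds on a scale from start to finish. C1-C5 has covered 34% of the way to its product bond order, and O2-C9 has covered 28% of the way to its product bond order. The two forming bonds have made 31% of their change in bond order on average. The calculation also assigns a synchronicity of 0.90 at the transition state. The blind forecast that the transition state would be central does not hold: the saddle point is early.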